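`C/[N:6]=[N+:4](\C)[N-:3]C(=O)C(F)F.C[C:8]#[CH:2]`

The ring where the bonds change has five atoms: N6, N4 and N3 from `C/[N:6]=[N+:4](\C)[N-:3]C(=O)C(F)F`, and C8 and C2 from `C[C:8]#[CH:2]`. Walk along the nitrogen chain. N6 carries a methyl group and a double bond to N4. N4 carries the second methyl group and the formal positive charge. N3 carries the formal negative charge and the difluoroacetyl group. On the alkyne, C8 bears the methyl group and C2 bears the hydrogen. Each end of the nitrogen chain has to bond to a carbon, and the two alkyne carbons are different, so there are two ways to close the ring.

Path 2 pairs N6 with the methyl-bearing carbon and N3 with the hydrogen-bearing carbon: `C/[N:6]=[N+:4](\C)[N-:3]C(=O)C(F)F.C[C:8]#[CH:2]>>C[N:6]1[N:4](C)[N:3](C(=O)C(F)F)[CH:2]=[C:8]1C`. Two bonds form, N6-C8 and N3-C2, and the product is `CC1=CN(C(=O)C(F)F)N(C)N1C`. In that ring the nitrogen with the difluoroacetyl group is bonded to the carbon with the hydrogen.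

Path 1 swaps the pairing: `C/[N:6]=[N+:4](\C)[N-:3]C(=O)C(F)F.C[C:8]#[CH:2]>>C[N:6]1[N:4](C)[N:3](C(=O)C(F)F)[C:8](C)=[CH:2]1`. Again two bonds form, this time N6-C2 and N3-C8, and the product is `CC1=CN(C)N(C)N1C(=O)C(F)F`. Here the nitrogen with the difluoroacetyl group is bonded to the carbon with the methyl group.

The two products are isomers, with the same substituents on the ring in a different order. Nothing leaves in either case: all three methyl groups and the difluoroacetyl group stay on the ring. Shared by both paths: N6-N4 drops to a single bond, and C8-C2 drops to a double bond.

Open points for later me. How far have the new bonds come at each transition state? Are the two new bonds of a path equally far along? How high is each barrier? Do the charges on the ring atoms differ between the two pairings? And how do the two products compare in energy?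

A note on terms: by bond order is meant the Wiberg bond order in the IAO basis, by charge the IAO charge, at B3LYP-D3(BJ)/def2-SVP.

Take path 2, with N6-C8 and N3-C2 forming. In the calculation, the two forming bonds have made 31% of their change in bond order on average at the transition state of path 2. How do these two bonds compare with each other? Here, at the transition state of path 2, N3-C2 and N6-C8 are about equally far along.

Now path 1, with N6-C2 and N3-C8 forming. For this pairing, the two forming bonds have made 30% of their change in bond order on average at the transition state of path 1.

Where do the two saddle points sit along their paths? The computed structures place them plainly: the transition state is early in both paths.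

Now the heights, with one convention for these notes: energies are given in electronic energy at ωB97M-V/def2-TZVP//B3LYP-D3(BJ)/def2-SVP in the gas phase, unless something else is named, and a barrier is counted from the separated molecules. Setting the two saddle points side by side in the calculation, going from path 2 to path 1 lowers the barrier in electronic energy above the separated molecules at ωB97M-V/def2-TZVP//B3LYP-D3(BJ)/def2-SVP in the gas phase by 1.3 kcal/mol, from 13.9 kcal/mol to 12.6 kcal/mol. On that gap, path 1 is favoured over path 2, of the paths computed.

What separates the two saddle points? Begin with the progress of the forming bonds: the mean share of their change in bond order that the two forming bonds have made at the transition state of path 2, 31%, and that at the transition state of path 1, 30%, are about the same.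

How even is the bond making in each? The synchronicity at the transition state of path 2, 0.97, is larger than that at the transition state of path 1, 0.85.

Next, the nitrogen ends of the ring. At N6, the charge on N6 at the transition state of path 1, -0.17 e, is more positive than that at the transition state of path 2, -0.20 e. At N3, the charge on N3 at the transition state of path 2, -0.24 e, is more positive than that at the transition state of path 1, -0.27 e.

The alkyne carbons swap partners between the paths, so their charges go in one entry per path. Path 2 shows a charge of -0.02 e on C8 at the transition state of path 2 and a charge of -0.19 e on C2. Path 1 shows a charge of -0.22 e on C2 at the transition state of path 1 and a charge of 0.01 e on C8.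

What about the far end of each path, the two isomeric products? The reaction energy in electronic energy between the separate, relaxed molecules of the two sides at ωB97M-V/def2-TZVP//B3LYP-D3(BJ)/def2-SVP in the gas phase on path 1, -62.0 kcal/mol, is lower than that on path 2, -59.0 kcal/mol.

Last entry, for seeing how far the gap hangs on the method. The barrier in electronic energy above the separated molecules at B3LYP-D3(BJ)/def2-SVP in the gas phase on path 2, 7.6 kcal/mol, is higher than that on path 1, 5.5 kcal/mol.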